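In `CCOC(=O)[C:3]#[N+:8][O-:4]` the carbon C3 carries an ethyl ester group on one side and is joined to N8 on the other, and N8 bears the oxygen O4 with its formal negative charge. In `C[C:6](C)=[CH2:2]` the carbon C6 holds two methyl groups, while C2 is an unsubstituted methylene end. To reach `CCOC(=O)[C:3]1=[N:8][O:4][CH2:2][C:6]1(C)C`, C3-C6 forms and O4-C2 forms, C3-N8 drops to a double bond, and C6-C2 drops to a single bond. The product contains a ring of five atoms in which the carbon with the two methyl groups stands next to the carbon with the ester group.

How high should the climb be? The forecaster reasoned that the ester group makes the dipole carbon electrophilic and eases the addition. It reasoned that the methyl groups push electron density toward the methylene end, so that the dipole carbon would pair best with that end. The path in question joins the dipole carbon to the substituted carbon, and the forecaster expected this orientation to cost something extra.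

What of the energy released? The forecaster expected a large gain from turning two pi bonds into two sigma bonds, trimmed somewhat by the quaternary carbon beside the ester-bearing one.

Before any number, the convention: what follows is electronic energy at ωB97M-V/def2-TZVP on geometries from B3LYP-D3(BJ)/def2-SVP in the gas phase wherever nothing else is named, with each barrier counted from the separated molecules. For this saddle point, whose reacting atoms form a ring of five, the calculation finds a barrier in electronic energy above the separated molecules at ωB97M-V/def2-TZVP//B3LYP-D3(BJ)/def2-SVP in the gas phase that comes to 15.1 kcal/mol. On the height, the blind forecast of 14.0 kcal/mol for the barrier in electronic energy above the separated molecules at ωB97M-V/def2-TZVP//B3LYP-D3(BJ)/def2-SVP in the gas phase lies 1.1 kcal/mol under the calculated value and counts as a hit. The two sides are linked by a -51.6 kcal/mol reaction energy in electronic energy between the separate, relaxed molecules of the two sides at ωB97M-V/def2-TZVP//B3LYP-D3(BJ)/def2-SVP in the gas phase. The blind forecast of -41.0 kcal/mol for the reaction energy in electronic energy between the separate, relaxed molecules of the two sides at ωB97M-V/def2-TZVP//B3LYP-D3(BJ)/def2-SVP in the gas phase lies 10.6 kcal/mol over the calculated value.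

What does the kind of energy do to the same saddle point? As a start, going from electronic energy to electronic energy with zero-point energy at B3LYP-D3(BJ)/def2-SVP in the gas phase moves the barrier, counted from the separated molecules, by 0.9 kcal/mol, which counts as about the same. Next, going from electronic energy to enthalpy at B3LYP-D3(BJ)/def2-SVP in the gas phase moves the barrier, counted from the separated molecules, by 0.4 kcal/mol, which counts as about the same. The harmonic free energy is another matter: going from electronic energy to free energy (harmonic, 1 atm) at B3LYP-D3(BJ)/def2-SVP in the gas phase raises the barrier, counted from the separated molecules, by 13.6 kcal/mol.

How are the softest vibrations handled? In the treatment after Grimme, the entropy of each vibration lies between that of a harmonic oscillator and that of a free rotor, closer to the rotor the softer the vibration, while zero-point energy and enthalpy stay harmonic. With it the calculation yields a barrier in free energy (low modes after Grimme, 1 atm) above the separated molecules at ωB97M-V/def2-TZVP//B3LYP-D3(BJ)/def2-SVP in the gas phase that comes to 29.1 kcal/mol.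

Which standard state is meant? Changing it while keeping that treatment leaves a barrier in free energy (low modes after Grimme, 1 M) above the separated molecules at ωB97M-V/def2-TZVP//B3LYP-D3(BJ)/def2-SVP in the gas phase that comes to 27.2 kcal/mol.

From where is the count taken? The two partners can form a complex on the way to the saddle point, and from there the computed climb is a barrier in electronic energy above the complex of the two partners at ωB97M-V/def2-TZVP//B3LYP-D3(BJ)/def2-SVP in the gas phase that comes to 20.8 kcal/mol. In free energy the same starting point goes with a barrier in free energy (low modes after Grimme, 1 atm) above the complex of the two partners at ωB97M-V/def2-TZVP//B3LYP-D3(BJ)/def2-SVP in the gas phase that comes to 22.1 kcal/mol.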